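Start with what the drawing can be trusted for: `CC(=O)[C:4]1=[N:3][C@@H:2](C)[CH2:9]1>>CC(=O)[C:4](/[N:3]=[CH:2]/C)=[CH2:9]`. The ring on the left has four atoms: C2, N3, C4 and C9. An acetyl group sits on C4, which also carries the double bond to N3. A methyl group and one hydrogen sit on C2, a stereocentre in the drawn reactant. C9 is a ring methylene joined to both C2 and C4.

The step drawn here, read from left to right, is a four-electron ring opening of a 1-azetine.

What has to change? C9-C2 breaks, and the ring opens. C9-C4 rises to a double bond, N3-C2 rises to a double bond, and C4-N3 drops to a single bond. On the right, C9 is a methylene end on C4, next to the acetyl group, and C2 keeps its methyl group and is joined to N3 alone.

The drawing leaves several things open. Do these changes run as one event or as separate ones? How far does the ring bond stretch at the top of the path? Does charge gather at either end of it? How high is the climb, and where does the step end?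

Bond orders are Wiberg bond orders in the IAO basis and charges are IAO charges, at B3LYP-D3(BJ)/def2-SVP.

Is there a genuine transition state to examine at all? The optimised structure has a single imaginary frequency of 654i cm-1. How far has the breaking bond stretched there? The path runs from C9-C2 at 1.56 Å at the reactant end of the path to C9-C2 at 2.11 Å at the transition state.

A length alone leaves open how much bonding remains, and a bond order is the measure to ask for. The saddle point has C9-C2 with a bond order of 0.57, and C9-C2 has made 44% of its change in bond order. What of the three bonds that only change their order? Their values at this structure are C9-C4 with a bond order of 1.31, N3-C2 with a bond order of 1.32 and C4-N3 with a bond order of 1.52.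

Does the path divide into separate events? Along the path the bonds change in one stage. And where between the two ends does this structure lie? This is a central transition state.

Does either end of the breaking bond collect charge? The calculation has C9 with a charge of -0.29 e at the reactant end of the path and C9 with a charge of -0.33 e at the transition state. The other end shows C2 with a charge of 0.03 e at the reactant end of the path and C2 with a charge of 0.06 e at the transition state.

Only now comes the cost. The level is ωB97X-D/def2-TZVP//B3LYP-D3(BJ)/def2-SVP in the gas phase and the energies are given in electronic energy, unless something else is named; a barrier is counted from the reactant at its lowest located minimum. For this ring opening the calculation finds a barrier in electronic energy above the reactant at its lowest located minimum at ωB97X-D/def2-TZVP//B3LYP-D3(BJ)/def2-SVP in the gas phase that comes to 34.9 kcal/mol. And where does the step end? The computed end point is a reaction energy of -3.3 kcal/mol in electronic energy between the separate, relaxed molecules of the two sides at ωB97X-D/def2-TZVP//B3LYP-D3(BJ)/def2-SVP in the gas phase.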